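Drawn side by side, the two reactions share one diene, `C/[CH:1]=[CH:8]/[CH:3]=[CH:4]/OC(C)=O`, with an acetoxy group on its end carbon C4 and a methyl group on its other end carbon C1. The partner is `[CH2:7]=[CH:6]C(N)=O` in the carbamoyl member and `[CH2:7]=[CH:6]C=O` in the formyl member. Each partner has a methylene end, C7, and a substituted carbon, C6. C1-C7 forms, C4-C6 forms, C8-C3 rises to a double bond, and C1-C8, C3-C4 and C6-C7 drop to single bonds. Both transition states are exo, with the partner's carbonyl group s-cis to the C6-C7 double bond and with six reacting atoms in the ring. The one group that varies stands directly on C6, an atom that gains a bond.

What should that one group do to the barrier? The forecaster reasoned that the formyl carbonyl would pull density from C6 and C7 and lower the empty orbital that accepts electrons from the diene. It reasoned that the nitrogen lone pair of the carbamoyl group would feed the carbonyl and make it a weaker acceptor. The forecaster expected the formyl member to have the lower barrier, and it expected a definite gap between the two barriers.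

Unless something else is named, an energy here is an electronic energy at ωB97M-V/def2-TZVP on geometries from B3LYP-D3(BJ)/def2-SVP in the gas phase, and a barrier is counted from the separated molecules. The blind forecast that the formyl member would have the lower barrier does not hold: the barrier in electronic energy above the separated molecules at ωB97M-V/def2-TZVP//B3LYP-D3(BJ)/def2-SVP in the gas phase for the formyl member, 19.1 kcal/mol, is higher than that for the carbamoyl member, 17.3 kcal/mol. For the size of the difference, the blind forecast of 3.0 kcal/mol for the gap by which the formyl member would lie below the other, both barriers taken in electronic energy above the separated molecules at ωB97M-V/def2-TZVP//B3LYP-D3(BJ)/def2-SVP in the gas phase, came out 4.8 kcal/mol too large. In the calculation, the barrier in electronic energy above the separated molecules at ωB97M-V/def2-TZVP//B3LYP-D3(BJ)/def2-SVP in the gas phase of the carbamoyl member lies 1.8 kcal/mol below that of the formyl member.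

What do the two transition states look like? The bond that touches the changed group is C4-C6, so the question goes to that bond. By bond order is meant the Wiberg bond order in the IAO basis, at B3LYP-D3(BJ)/def2-SVP. The transition state is early in both members. C4-C6 has made 28% of its change in bond order at the transition state of the carbamoyl member, and C4-C6 has made 23% of its change in bond order at the transition state of the formyl member.

And C1-C7, the bond at the methylene end of each partner? The two members are about the same in the mean share of their change in bond order that the two forming bonds have made and the share of its change in bond order that C1-C7 has made, all at the transition state. At the transition state of the formyl member, C4-C6 is less advanced than C1-C7.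

How evenly do the two forming bonds change in each member? The synchronicity at the transition state of the carbamoyl member, 0.81, is larger than that at the transition state of the formyl member, 0.68.

Where does the step end, once the ring has closed? The reaction energy in electronic energy between the separate, relaxed molecules of the two sides at ωB97M-V/def2-TZVP//B3LYP-D3(BJ)/def2-SVP in the gas phase for the carbamoyl member, -48.8 kcal/mol, is lower than that for the formyl member, -44.3 kcal/mol.

How do the two barriers stand at the level of the geometries themselves? The barrier in electronic energy above the separated molecules at B3LYP-D3(BJ)/def2-SVP in the gas phase for the formyl member, 11.7 kcal/mol, is higher than that for the carbamoyl member, 10.3 kcal/mol.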